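`Br/[CH:1]=[CH:5]/[CH:4]=[CH2:9].Clc1ccccc1[CH:2]=[O:6]`

The question asks how high the barrier of the step below is and what that number depends on.

Bromine sits on C1 at one end of the diene, C9 at the other end is a bare methylene, and C2 of the aldehyde carries a benzene ring with chlorine on the neighbouring ring carbon: `Br/[CH:1]=[CH:5]/[CH:4]=[CH2:9].Clc1ccccc1[CH:2]=[O:6]>>Clc1ccccc1[C@H:2]1[C@H:1](Br)[CH:5]=[CH:4][CH2:9][O:6]1`. As drawn, from left to right, this step is a hetero-Diels-Alder reaction of a diene with a heterodienophile. C1-C2 and C9-O6 form, which closes a six-membered ring holding one oxygen. C2-O6 drops to a single bond, C1-C5 and C4-C9 drop to single bonds, and C5-C4 rises to a double bond.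

The forecaster reasoned that the carbonyl was a poor two-atom partner for an unactivated diene, since its carbon-oxygen double bond was strong and its orbital match with a simple diene was mediocre. It expected the barrier to sit above that of an ordinary all-carbon case with no catalyst present. It thought the bromine on C1 would do little to help the diene. It thought the chlorine would make the aldehyde somewhat more electrophilic. For the reaction energy, the forecaster reasoned that trading two pi bonds for two sigma bonds was favourable. It thought the loss of a strong carbonyl pi bond and of conjugation between ring and carbonyl would take back part of that gain. It expected a reaction clearly downhill, but less so than an all-carbon case would be.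

Now the numbers. For all that comes next, unless something else is named, an energy here is an electronic energy at ωB97M-V/def2-TZVP on geometries from B3LYP-D3(BJ)/def2-SVP in the gas phase and a barrier is counted from the separated molecules. At the transition state the reacting atoms form a ring of six atoms, exo. The calculation arrives at a barrier that comes to 27.4 kcal/mol in electronic energy above the separated molecules at ωB97M-V/def2-TZVP//B3LYP-D3(BJ)/def2-SVP in the gas phase. The blind forecast of 28.0 kcal/mol for the barrier in electronic energy above the separated molecules at ωB97M-V/def2-TZVP//B3LYP-D3(BJ)/def2-SVP in the gas phase proved 0.6 kcal/mol too high, which counts as a hit.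

That figure is one of several for the same saddle point. Zero-point energy is the energy that every molecule keeps in its vibrations even at absolute zero. With this term included, the saddle point stands at a barrier that comes to 29.1 kcal/mol in electronic energy with zero-point energy above the separated molecules at ωB97M-V/def2-TZVP//B3LYP-D3(BJ)/def2-SVP in the gas phase. Enthalpy comes next, with a barrier that comes to 28.3 kcal/mol in enthalpy above the separated molecules at ωB97M-V/def2-TZVP//B3LYP-D3(BJ)/def2-SVP in the gas phase. The step to free energy brings a barrier that comes to 43.0 kcal/mol in free energy (harmonic, 1 atm) above the separated molecules at ωB97M-V/def2-TZVP//B3LYP-D3(BJ)/def2-SVP in the gas phase. A different treatment of the low modes brings a barrier that comes to 43.9 kcal/mol in free energy (low modes after Grimme, 1 atm) above the separated molecules at ωB97M-V/def2-TZVP//B3LYP-D3(BJ)/def2-SVP in the gas phase. A change of standard state leads to a barrier that comes to 41.1 kcal/mol in free energy (harmonic, 1 M) above the separated molecules at ωB97M-V/def2-TZVP//B3LYP-D3(BJ)/def2-SVP in the gas phase, and beside it stands a barrier that comes to 42.0 kcal/mol in free energy (low modes after Grimme, 1 M) above the separated molecules at ωB97M-V/def2-TZVP//B3LYP-D3(BJ)/def2-SVP in the gas phase.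

The starting point of the count is a choice as well. The other zero is the complex of the two partners, the minimum at the reactant end of the path. From this minimum the climb comes out as a barrier that comes to 28.0 kcal/mol in electronic energy above the complex of the two partners at ωB97M-V/def2-TZVP//B3LYP-D3(BJ)/def2-SVP in the gas phase. Its counterpart in free energy is a barrier that comes to 33.7 kcal/mol in free energy (harmonic, 1 atm) above the complex of the two partners at ωB97M-V/def2-TZVP//B3LYP-D3(BJ)/def2-SVP in the gas phase.

Where the step leads remains. The path closes on a -24.6 kcal/mol reaction energy in electronic energy between the minima at the two ends of the path at ωB97M-V/def2-TZVP//B3LYP-D3(BJ)/def2-SVP in the gas phase. The same path carries a -20.1 kcal/mol reaction energy in electronic energy between the minima at the two ends of the path at B3LYP-D3(BJ)/def2-SVP in the gas phase. The step delivers a -26.4 kcal/mol reaction energy in electronic energy between the separate, relaxed molecules of the two sides at ωB97M-V/def2-TZVP//B3LYP-D3(BJ)/def2-SVP in the gas phase. The blind forecast of -14.0 kcal/mol for the reaction energy in electronic energy between the separate, relaxed molecules of the two sides at ωB97M-V/def2-TZVP//B3LYP-D3(BJ)/def2-SVP in the gas phase proved 12.4 kcal/mol too high.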